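Start with the groups on and next to the reacting atoms in `COC(=O)[c:3]1c(=O)o[cH:1][cH:7][cH:2]1.COC(=O)[CH:6]=[CH2:8]>>COC(=O)[C@:3]12C(=O)O[C@H:1]([CH:7]=[CH:2]1)[CH2:8][C@@H:6]2C(=O)OC`.

The step drawn here, read from left to right, is a Diels-Alder reaction of a 2-pyrone with an alkene.

In the pyrone on the left, the six-membered ring holds C3, C2, C7, C1, a ring oxygen and a ring carbonyl carbon. C3 carries a methyl ester, has no hydrogen and stands next to the ring carbonyl. C1 carries one hydrogen and is bonded to the ring oxygen. C2 and C7 each carry one hydrogen and link these two atoms, C2 on C3 and C7 on C1. As drawn, the double bonds of this ring are C3-C2 and C7-C1.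

The second molecule on the left is methyl acrylate. C6 carries one hydrogen and a methyl ester, C8 is a methylene end, and a double bond joins them.

On the right stands one bridged bicyclic molecule, `COC(=O)[C@H:6]1[CH2:8][C@H:1]2[CH:7]=[CH:2][C@:3]1(C(=O)OC)C(=O)O2`. C3-C6 forms between the two ester-bearing carbons. C1-C8 forms between the oxygen-bearing ring carbon and the methylene end. Two new bonds appear, and no bond between two atoms breaks outright. C6-C8 drops to a single bond. C3-C2 drops to a single bond, and C7-C1 drops to a single bond. C2-C7 rises to a double bond.

In the product, C3 is bonded to four carbons: the ester carbon, the ring carbonyl carbon, C2 and C6. C1 is bonded to the ring oxygen, C7 and C8, and the carbonyl carbon and oxygen form a bridge between C3 and C1. C1, C3 and C6 are drawn as stereocentres.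

A reaction energy is the difference between the separate, relaxed molecules of the two sides; one set of geometries, optimised at B3LYP-D3(BJ)/def2-SVP, serves both levels; all energies are electronic energies in the gas phase.

At B3LYP-D3(BJ)/def2-SVP this step's reaction energy is -26.9 kcal/mol; at B3LYP-D3(BJ)/def2-TZVP it is -18.5 kcal/mol: the reaction energy shifts by +8.4 kcal/mol.

For this class (317 counted steps), shifts run from +6.2 kcal/mol to +8.4 kcal/mol in eight cases of ten, with a median of +7.0 kcal/mol; this step, one of those counted, lies at the upper end of that span.

Given a further step of the class, add 7.0 kcal/mol to the value at B3LYP-D3(BJ)/def2-SVP, and the result estimates that step's reaction energy at B3LYP-D3(BJ)/def2-TZVP, give or take 1.4 kcal/mol (how far that span reaches from its median); that margin is on the change of level alone.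

Applied to this step, the rule turns -26.9 kcal/mol into -19.9 kcal/mol (plus 7.0 kcal/mol); at B3LYP-D3(BJ)/def2-TZVP the calculation gives -18.5 kcal/mol, a gap of 1.4 kcal/mol, inside the margin. With the geometries unchanged, a better level, ωB97M-V/def2-TZVP, gives this step a reaction energy of -31.8 kcal/mol.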